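Drawn as `O=C1CC[N+:9](=[CH2:6])[N-:4]1.c1coc([C:2]#[CH:1])c1>>O=C1CC[N:9]2[CH2:6][C:2](c3ccco3)=[CH:1][N:4]12`, the step has two bonds to make, C6-C2 and N4-C1. No bond is drawn as broken outright: C6-N9 drops to a single bond, and C2-C1, a triple bond in the alkyne, is a double bond in the product. The step drawn here, read from left to right, is a 1,3-dipolar cycloaddition of an azomethine imine to an alkyne.

The formal negative charge on N4 and the formal positive charge on N9 are both gone in the product. There C6 is a methylene carbon joined to C2, the furan ring stays on C2, and C1 keeps its hydrogen and now binds N4.

The saddle point and the minima on both sides were optimised at B3LYP-D3(BJ)/def2-SVP in gas phase; each other level here is a single point on those geometries. How high is the barrier at the level of the geometry, what is the reaction energy there, and how far do those numbers differ at the other levels? Unless something else is named, barriers are counted from the separated molecules and given in electronic energy, in the gas phase, at B3LYP-D3(BJ)/def2-SVP. The calculation arrives at a barrier that comes to 3.1 kcal/mol above the separated molecules, in electronic energy at B3LYP-D3(BJ)/def2-SVP in the gas phase. The whole step comes with a -64.6 kcal/mol reaction energy between the separate, relaxed molecules of the two sides, in electronic energy at B3LYP-D3(BJ)/def2-SVP in the gas phase.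

The basis set is the next thing to change, with the functional held. The first single point delivers a barrier that comes to 2.6 kcal/mol above the separated molecules, in electronic energy at B3LYP-D3(BJ)/6-31G(d)//B3LYP-D3(BJ)/def2-SVP in the gas phase. Its counterpart for the whole step is a -63.5 kcal/mol reaction energy between the separate, relaxed molecules of the two sides, in electronic energy at B3LYP-D3(BJ)/6-31G(d)//B3LYP-D3(BJ)/def2-SVP in the gas phase. Going from B3LYP-D3(BJ)/def2-SVP to B3LYP-D3(BJ)/6-31G(d)//B3LYP-D3(BJ)/def2-SVP, in electronic energy in the gas phase, moves the barrier, counted from the separated molecules, by 0.5 kcal/mol: the two values count as about the same.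

The remaining single point keeps the basis set of the geometry's own level and changes the functional. What does the barrier come to there, and what does the reaction energy come to? This single point reaches a barrier that comes to 5.1 kcal/mol above the separated molecules, in electronic energy at ωB97X-D/def2-SVP//B3LYP-D3(BJ)/def2-SVP in the gas phase. For the whole step it has a -71.0 kcal/mol reaction energy between the separate, relaxed molecules of the two sides, in electronic energy at ωB97X-D/def2-SVP//B3LYP-D3(BJ)/def2-SVP in the gas phase. Going from B3LYP-D3(BJ)/def2-SVP to ωB97X-D/def2-SVP//B3LYP-D3(BJ)/def2-SVP, in electronic energy in the gas phase, raises the barrier, counted from the separated molecules, by 2.0 kcal/mol. Outside that comparison, ωB97M-V/def2-TZVP, which benchmarks usually find more accurate, gives this step a barrier of 7.1 kcal/mol and a reaction energy of -62.0 kcal/mol on the same geometries.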